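Let us start with what sits around the reacting atoms in `COC[C@@]1(C(=O)OC)C[C@H:3]2[N:7]=[N:4][C@@H:9]1[CH:2]=[N:1]2>>COC[C@@]1(C(=O)OC)C[CH:3]=[N:1][CH:2]=[CH:9]1.[N:4]#[N:7]`. C9 carries one hydrogen and stands between N4, C2 and the quaternary ring carbon. That quaternary carbon bears the methoxymethyl group and the methyl ester. C3 also carries one hydrogen and stands between N7, N1 and the ring methylene. So the two groups sit on a neighbour of C9, and the methylene lies between them and C3.

The step drawn here, read from left to right, is a retro-Diels-Alder loss of dinitrogen from the bicyclic adduct of an azine and an alkene.

Two bonds break, C9-N4 and N7-C3, and N4-N7 rises to a triple bond as `N#N` leaves. The remaining molecule, `COC[C@]1(C(=O)OC)[CH:9]=[CH:2][N:1]=[CH:3]C1`, is a six-membered ring. In it, C9-C2 rises to a double bond, C3-N1 rises to a double bond and N1-C2 drops to a single bond.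

What should all this cost? The forecaster reasoned that dinitrogen would be an exceptionally stable fragment to release. It reasoned that opening the bicycle into a flat conjugated ring would pay back further energy, but it was mistaken about that ring, which is puckered at its saturated carbons and conjugated only along its azadiene unit. It also expected a symmetry-allowed pericyclic break of both bonds, and that should keep the barrier in check. The forecaster concluded that the reaction energy should reflect both gains.

Now to the climb itself: energies are given in electronic energy at ωB97M-V/def2-TZVP//B3LYP-D3(BJ)/def2-SVP in the gas phase, unless something else is named, and a barrier is counted from the reactant at its lowest located minimum. For this saddle point the calculation gives a barrier of 14.3 kcal/mol in electronic energy above the reactant at its lowest located minimum at ωB97M-V/def2-TZVP//B3LYP-D3(BJ)/def2-SVP in the gas phase. The blind forecast of 22.0 kcal/mol for the barrier in electronic energy above the reactant at its lowest located minimum at ωB97M-V/def2-TZVP//B3LYP-D3(BJ)/def2-SVP in the gas phase was 7.7 kcal/mol too high.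

Let us keep the structures and vary the method. Keeping the structures of the saddle point and of the minima on both sides as B3LYP-D3(BJ)/def2-SVP gave them, the barrier in electronic energy above the reactant at its lowest located minimum in the gas phase is 9.8 kcal/mol at B3LYP-D3(BJ)/def2-SVP, 12.6 kcal/mol at M06-2X/6-31G(d), 14.2 kcal/mol at ωB97X-D/6-311+G(d,p) and 14.3 kcal/mol at ωB97M-V/def2-TZVP. We can also write each move away from the starting method on the board. Here set against B3LYP-D3(BJ)/def2-SVP, M06-2X/6-31G(d)//B3LYP-D3(BJ)/def2-SVP raises the barrier, counted from the reactant at its lowest located minimum, by 2.8 kcal/mol, both in electronic energy in the gas phase. Beside that, set against B3LYP-D3(BJ)/def2-SVP, ωB97X-D/6-311+G(d,p)//B3LYP-D3(BJ)/def2-SVP raises the barrier, counted from the reactant at its lowest located minimum, by 4.4 kcal/mol, both in electronic energy in the gas phase.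

Solvent goes on the board last, as a continuum around the molecule. Take the first model: going from the gas phase to a conductor-like polarizable continuum model of acetonitrile at B3LYP-D3(BJ)/def2-SVP, in electronic energy, raises the barrier, counted from the reactant at its lowest located minimum, by 1.6 kcal/mol. Take the second: going from the gas phase to the SMD (solvation model based on density) continuum model of acetonitrile at B3LYP-D3(BJ)/def2-SVP, in electronic energy, raises the barrier, counted from the reactant at its lowest located minimum, by 2.1 kcal/mol. Then we switch solvents: going from the gas phase to a conductor-like polarizable continuum model of toluene at B3LYP-D3(BJ)/def2-SVP, in electronic energy, moves the barrier, counted from the reactant at its lowest located minimum, by 0.9 kcal/mol, which counts as about the same. One more entry completes the column: going from the gas phase to the SMD (solvation model based on density) continuum model of toluene at B3LYP-D3(BJ)/def2-SVP, in electronic energy, raises the barrier, counted from the reactant at its lowest located minimum, by 1.2 kcal/mol.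

Where does the step lead? The path ends at a reaction energy of -36.2 kcal/mol in electronic energy between the minima at the two ends of the path at ωB97M-V/def2-TZVP//B3LYP-D3(BJ)/def2-SVP in the gas phase. We also have a reaction energy of -33.3 kcal/mol in electronic energy between the minima at the two ends of the path at B3LYP-D3(BJ)/def2-SVP in the gas phase. Next comes a reaction energy of -33.8 kcal/mol in electronic energy between the separate, relaxed molecules of the two sides at ωB97M-V/def2-TZVP//B3LYP-D3(BJ)/def2-SVP in the gas phase. The blind forecast of -55.0 kcal/mol for the reaction energy in electronic energy between the separate, relaxed molecules of the two sides at ωB97M-V/def2-TZVP//B3LYP-D3(BJ)/def2-SVP in the gas phase was 21.2 kcal/mol too low.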